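The bonds to be made and broken can be read from `CC1(CC#N)CC[C:4](=[O+:3][O-:8])[CH2:1]C1>>C[C@]1(CC#N)CC[C:4]([O:3][OH:8])=[CH:1]C1`: H1-O8 forms and H1-C1 breaks. As drawn, from left to right, this step is a 1,4-shift of a hydrogen from the syn alkyl group of a carbonyl oxide to its end oxygen. The six-membered ring of the reactant contains C4, which is doubly bonded to O3, and O3 carries the terminal O8; the formal charges are plus on O3 and minus on O8. C1 is the ring methylene next to C4, and it bears H1. The ring carbon across from C4 holds a methyl group and a cyanomethyl group, and neither group stands on a reacting atom. In the product, C1-C4 rises to a double bond and C4-O3 drops to a single bond. Three questions follow from the drawing. How long are the two bonds to H1 at the saddle point? How far has each one come? Where between reactant and product does that structure lie?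

The two ends give the reference lengths: the reactant has an H1-C1 distance of 1.10 Å at the reactant end of the path, and the product has an H1-O8 distance of 0.97 Å at the product end of the path. The optimised saddle point, with a single imaginary frequency of 1544i cm-1, has 1.38 Å for H1-O8 and 1.34 Å for H1-C1 at the transition state. By bond order is meant the Wiberg bond order in the IAO basis, by charge the IAO charge, at B3LYP-D3(BJ)/def2-SVP. The same structure holds an H1-O8 bond order of 0.36 at the transition state and an H1-C1 bond order of 0.51. H1-O8 stands at 40% of its change in bond order, and H1-C1 stands at 44% of its change in bond order. H1-C1 and H1-O8 are about equally far along at the transition state. The bonds at C4 take part as well, with a C1-C4 bond order of 1.30 at the transition state and a C4-O3 bond order of 1.33. The saddle point is central, and along the path the bonds change in one stage.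

What happens to the charges on the three atoms that exchange H1? The migrating atom has a charge of 0.18 e on H1 at the reactant end of the path and a charge of 0.24 e on H1 at the transition state. The carbon it departs from has a charge of -0.28 e on C1 at the reactant end of the path and a charge of -0.35 e on C1 at the transition state. The receiving oxygen has a charge of -0.46 e on O8 at the reactant end of the path and a charge of -0.40 e on O8 at the transition state.

How high is the climb to this saddle point? Here the level is ωB97M-V/def2-TZVP//B3LYP-D3(BJ)/def2-SVP in the gas phase, energies are told in free energy (low modes after Grimme, 1 atm) and a barrier is measured from the minimum at the reactant end of the path, save where something else is named. The calculation gives a barrier that comes to 12.0 kcal/mol in free energy (low modes after Grimme, 1 atm) above the minimum at the reactant end of the path at ωB97M-V/def2-TZVP//B3LYP-D3(BJ)/def2-SVP in the gas phase. A continuum medium enters through one further result: at B3LYP-D3(BJ)/def2-SVP, in electronic energy, the SMD (solvation model based on density) continuum model of acetonitrile in place of the gas phase raises the barrier, counted from the reactant at its lowest located minimum, by 3.0 kcal/mol. Where does the step end? The computed path closes with a -23.0 kcal/mol reaction energy in free energy (low modes after Grimme, 1 atm) between the minima at the two ends of the path at ωB97M-V/def2-TZVP//B3LYP-D3(BJ)/def2-SVP in the gas phase.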